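Study notes on this elimination. The forecaster could see the drawn structures, the bonds that change, the level and the medium; it could see no number from the calculation.

The step as drawn: `C[C:1]1=[C:5](c2ccc(Cl)cc2)[CH2:7]S[CH2:6]1>>C[c:1]1[c:5](-c2ccc(Cl)cc2)[cH:7]s[cH:6]1.[H][H]`. As drawn, from left to right, this step is a loss of dihydrogen from a five-membered ring (a 1,4-elimination across the ring).

The ring has five atoms: sulfur, C6, C1, C5 and C7. C1 carries a methyl group, C5 carries a chlorophenyl group, and these two carbons share the drawn double bond. C6 and C7 flank sulfur, and each holds a hydrogen that leaves. So H7-C7 breaks, C6-H6 breaks and H7-H6 forms.

The forecaster pictured the two hydrogens leaving as one molecule. It reasoned that two strong carbon-hydrogen bonds had to be substantially broken while the bond between the hydrogens was only partly formed. It argued that the gain from reaching the aromatic product should pull the barrier down somewhat. It expected both carbon-hydrogen bonds at the saddle point to be stretched well beyond their normal length. It expected the distance between H7 and H6 to be clearly longer than in free dihydrogen. The forecaster judged that the bond changes would be roughly even on both sides, so the transition state should be central.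

Now the calculation, energies to begin with. Unless something else is named, barriers are counted from the reactant at its lowest located minimum and given in enthalpy, in the gas phase, at B3LYP-D3(BJ)/def2-TZVP//B3LYP-D3(BJ)/def2-SVP. Comparing the two sides of the step, the calculation has a 7.2 kcal/mol reaction energy between the separate, relaxed molecules of the two sides, in enthalpy at B3LYP-D3(BJ)/def2-TZVP//B3LYP-D3(BJ)/def2-SVP in the gas phase. What does a continuum medium do to the climb? The barrier, counted from the reactant at its lowest located minimum, moves by 0.8 kcal/mol on the way from the gas phase into the SMD (solvation model based on density) continuum model of acetonitrile, at B3LYP-D3(BJ)/def2-SVP, in electronic energy: the two values count as about the same. The barrier, counted from the reactant at its lowest located minimum, moves by 0.7 kcal/mol on the way from the gas phase into the SMD (solvation model based on density) continuum model of toluene, at B3LYP-D3(BJ)/def2-SVP, in electronic energy: the two values count as about the same. Next, the spread over methods. Keeping the structures of the saddle point and of the minima on both sides as B3LYP-D3(BJ)/def2-SVP gave them, the barrier in enthalpy above the reactant at its lowest located minimum in the gas phase is 54.2 kcal/mol at B3LYP-D3(BJ)/def2-SVP, 58.3 kcal/mol at B3LYP-D3(BJ)/6-31G(d), 54.1 kcal/mol at PBE0-D3(BJ)/def2-SVP, 59.3 kcal/mol at ωB97X-D/def2-TZVP and 54.4 kcal/mol at B3LYP-D3(BJ)/def2-TZVP. The blind forecast of 42.0 kcal/mol for the barrier in enthalpy above the reactant at its lowest located minimum at B3LYP-D3(BJ)/def2-TZVP//B3LYP-D3(BJ)/def2-SVP in the gas phase came out 12.4 kcal/mol too low.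

On to the geometry. The path starts with a C6-H6 distance of 1.10 Å at the reactant end of the path and an H7-C7 distance of 1.10 Å. For the bond between the hydrogens, the optimised saddle point has an H7-H6 distance of 1.03 Å at the transition state, and the path ends with an H7-H6 distance of 0.76 Å at the product end of the path. The blind forecast of 1.02 Å for H7-H6 at the transition state came out 0.01 Å too short, which counts as a hit. Then the carbon side, where the saddle point has a C6-H6 distance of 1.55 Å. The forecast of 1.45 Å for C6-H6 came out 0.10 Å too short, which counts as a hit. H7-C7 at the transition state, 1.53 Å, and C6-H6, 1.55 Å, are about the same.

Next, how far each bond has come. Bond orders are Wiberg bond orders in the IAO basis and charges are IAO charges, at B3LYP-D3(BJ)/def2-SVP. The three bonds drawn as changing stand at a bond order of 0.44 for H7-H6 at the transition state, a bond order of 0.45 for H7-C7 and a bond order of 0.44 for C6-H6. In the ring, the saddle point has a bond order of 1.24 for C7-C5, a bond order of 1.26 for C1-C6 and a bond order of 1.51 for C5-C1.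

Charges go beside the same atoms in the reactant. The two hydrogens begin as H7 with a charge of 0.13 e at the reactant end of the path and H6 with a charge of 0.14 e. At the saddle point the calculation has H7 with a charge of 0.00 e at the transition state and H6 with a charge of 0.01 e. The two carbons begin as C7 with a charge of -0.31 e at the reactant end of the path and C6 with a charge of -0.32 e. The saddle point then has C7 with a charge of -0.27 e at the transition state and C6 with a charge of -0.28 e.

Back to the progress of the bonds. H7-C7 has made 52% of its change in bond order, and C6-H6 has made 53% of its change in bond order. At the transition state, C6-H6 and H7-C7 are about equally far along, and along the path C6-H6 and H7-C7 change together. H7-H6 has made 45% of its change in bond order at the transition state. The three forming and breaking bonds have made 50% of their change in bond order on average, and the path has a single stage. The blind forecast that the transition state would be central holds: the saddle point is central.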